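In `COc1ccc([CH:2]=[N+:3]=[N-:9])cc1`, C2 bears one hydrogen and a benzene ring, and that ring carries a methoxy group in the para position relative to C2. C2 is joined by a double bond to N3, and N3 is joined by a double bond to the terminal nitrogen N9; as drawn, N3 has a positive formal charge and N9 a negative one. In `Cl[C:1]#[CH:8]`, C1 bears a chlorine atom, C8 bears a hydrogen atom, and a triple bond joins the two carbons. The reaction as drawn is `COc1ccc([CH:2]=[N+:3]=[N-:9])cc1.Cl[C:1]#[CH:8]>>COc1ccc([C@H:2]2[N:3]=[N:9][CH:8]=[C:1]2Cl)cc1`. As drawn, from left to right, this step is a 1,3-dipolar cycloaddition of a diazo compound to an alkyne. The diazo compound contributes the reacting atoms C2, N3 and N9, and the alkyne contributes C1 and C8. Two bonds form, C2-C1 and N9-C8. The carbon of the diazo unit therefore attaches to the alkyne carbon bearing chlorine, and the terminal nitrogen attaches to the alkyne carbon bearing hydrogen. C2-N3 drops to a single bond, and C1-C8 drops to a double bond. At the saddle point the reacting atoms form a ring of five atoms. The product contains a new ring that runs C2, N3, N9, C8, C1 and back to C2, and neither nitrogen carries a formal charge. In that ring, C2 bears hydrogen and the methoxy-substituted benzene ring and is a stereocentre, drawn in one configuration. C1 bears chlorine and stands next to C2, and C8 bears hydrogen and is bonded to N9. Geometries from B3LYP-D3(BJ)/def2-SVP; on them electronic energies in the gas phase, barriers from the separated molecules. This step's barrier reads 16.6 kcal/mol at M06-2X/def2-TZVP and 14.5 kcal/mol at ωB97M-V/def2-TZVP, a move by -2.1 kcal/mol. Of its class 226 steps are computed alike: for them that move has a median of -1.9 kcal/mol, and eight of ten lie between -2.4 kcal/mol and -1.4 kcal/mol: this step lies inside that span. For a next step of this class computed alike: add the class's median to the barrier at M06-2X/def2-TZVP and allow for 0.5 kcal/mol: in eight of ten or more of these steps the sum lay that near the barrier at ωB97M-V/def2-TZVP. For this step the sum is 14.7 kcal/mol and the barrier at ωB97M-V/def2-TZVP 14.5 kcal/mol: 0.2 kcal/mol apart, within the allowance; taken as it is, the barrier at M06-2X/def2-TZVP misses that at ωB97M-V/def2-TZVP by 2.1 kcal/mol; this step is itself among the 226 steps counted.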